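Start with the ring of atoms in which the bonds change, and read it straight off the reaction: `C=CC[N+:5](=[CH2:2])[O-:7].C[Se][CH:3]=[CH2:4]>>C=CC[N:5]1[CH2:2][C@H:3]([Se]C)[CH2:4][O:7]1`. Which atoms belong to that ring? On the left you have two molecules. In `C=CC[N+:5](=[CH2:2])[O-:7]`, the nitrogen N5 carries the allyl group, a double bond to the methylene carbon C2 and a single bond to O7; N5 bears the formal plus and O7 the formal minus. In `[CH2:4]=[CH:3][Se]C`, the methylseleno group stands on C3, and C3 is double-bonded to the terminal methylene carbon C4. These five atoms, C2, N5, O7, C4 and C3, make up the ring of the transition state, and the shape of that transition state is endo.

What has to happen to them? The chain C2, N5, O7 has two ends, C2 and O7, and the alkene has two ends, C3 and C4. Which end meets which? The product settles it: C2-C3 forms, and O7-C4 forms. Now count what gives way. C2-N5 drops to a single bond, and C3-C4 drops to a single bond. N5-O7 is drawn single on both sides of the arrow, and the formal charges on N5 and O7 are gone on the right. All of these changes belong to the same step.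

What do you get? You get `C=CC[N:5]1[CH2:2][C@H:3]([Se]C)[CH2:4][O:7]1`, a five-membered ring of N5, C2, C3, C4 and O7, with the allyl group still on N5 and the methylseleno group on C3. The allyl double bond stands on both sides of the arrow and takes no part in the ring.

How high is the barrier to this ring closure?

No structure was relaxed in a solvent: each number there rests on single points at the gas-phase geometries and is set against the gas phase; energies are electronic, at B3LYP-D3(BJ)/def2-SVP, the barrier counted from the complex of the two partners; 0.5 kcal/mol or less counts as about the same. For this closure the calculation gives a barrier of 10.9 kcal/mol in the gas phase. For acetonitrile, the conductor-like model raises the barrier by 1.7 kcal/mol; SMD raises it by 1.1 kcal/mol. Keep your eye on C3, the atom that carries the selenium. For toluene, the conductor-like model raises the barrier by 0.9 kcal/mol; SMD raises it by 0.5 kcal/mol: the second counts as about the same as in the gas phase. In the conductor-like model the barrier comes out 0.8 kcal/mol higher in acetonitrile than in toluene. Charges are IAO charges. The labelled atoms are C2, C3 and C4, the three carbons drawn in the ring, with N5 and O7 beside them; at these atoms C2-C3 and O7-C4 form, and C2-N5 and C3-C4 drop to a single bond. At the transition state the labelled atoms bear 0.27 e less charge, signs aside, than at the reactant end of the path. In every 100 steps computed alike whose labelled atoms bear over 0.10 e less charge, signs aside, at the transition state, acetonitrile in the conductor-like model lowers the barrier in 31, raises it in 32 and leaves it about the same in 37: this step belongs to the 32 with the higher barrier; in SMD acetonitrile raises this step's barrier.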